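Let us put the step on the board: `CC[N+:7](=[CH2:3])[O-:8].CCC[C:5]#[C:2]C>>CCC[C:5]1=[C:2](C)[O:8][N:7](CC)[CH2:3]1`. The forecaster judged at once that these two molecules were unactivated, with no conjugating group on the one and only alkyl groups on the other. As drawn, from left to right, this step is a 1,3-dipolar cycloaddition of a nitrone to an alkyne. Partner A is `[CH2:3]=[N+:7]([O-:8])CC`, which bears C3, N7 and O8, and partner B is `C[C:2]#[C:5]CCC`, which bears C2 and C5.

Let us read the drawing slowly. N7 carries the ethyl group and the positive formal charge, O8 carries the negative formal charge, and C3 is a methylene end. On the other molecule, C2 bears a methyl group and C5 bears a propyl group. Two bonds form, C3-C5 and O8-C2, and the product ring has five atoms: C3, C5, C2, O8 and N7. C3-N7 drops to a single bond, and C5-C2, drawn triple in partner B, stands double in the product.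

Now we follow the forecaster's thinking. The forecaster expected a large frontier orbital gap for so bland a pair. It reasoned that bending the linear triple bond would cost energy as well. It expected a further cost at both ends of the disubstituted alkyne. The forecaster concluded that the barrier should stand above that of a terminal or activated alkyne. For the geometry, the forecaster argued that the bland substituents would keep the two forming bonds close in length. It mistakenly assumed that the carbon end of the dipole would be the more nucleophilic one, though in a nitrone that is the oxygen end, and it inferred that C3-C5 should be somewhat shorter than O8-C2. The forecaster pictured both forming bonds still stretched beyond their final values and the triple bond only starting to bend, and it judged that the saddle point would be central.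

We leave those thoughts on the board and turn to the calculation, where the path has a single stage. Its saddle point carries a single imaginary frequency of 388i cm-1. Within that motion, C3-C5 makes up 63% of the stretching of the two forming bonds in the imaginary mode, and O8-C2 makes up 37% of the stretching of the two forming bonds in the imaginary mode.

Take the carbon-carbon contact at this saddle point: the optimised structure has C3-C5 at 2.14 Å at the transition state. The forecast of 2.20 Å for C3-C5 is 0.06 Å longer than the calculated value and counts as a hit. At the oxygen end the computed structure has O8-C2 at 2.17 Å. The forecast of 2.30 Å for O8-C2 is 0.13 Å longer than the calculated value and counts as a hit. Where do these two contacts end up? In the cycloadduct we find C3-C5 at 1.51 Å at the product end of the path and O8-C2 at 1.38 Å.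

We want bond orders next: by bond order is meant the Wiberg bond order in the IAO basis, by charge the IAO charge, at B3LYP-D3(BJ)/def2-SVP. The two new contacts show a bond order of 0.37 for C3-C5 at the transition state and a bond order of 0.29 for O8-C2. The three bonds of the partners stand at a bond order of 1.38 for C3-N7, a bond order of 2.41 for C5-C2 and a bond order of 1.23 for N7-O8. How far have the new contacts come? C3-C5 stands at 37% of its change in bond order, and O8-C2 stands at 28% of its change in bond order. The two forming bonds have made 32% of their change in bond order on average. On the look of this saddle point, the blind forecast that the transition state would be central does not hold: the saddle point is early.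

Let us take the frontier orbitals next, partner by partner. Partner A has the HOMO of partner A at -6.1 eV at B3LYP-D3(BJ)/def2-SVP and the LUMO of partner A at -0.7 eV at B3LYP-D3(BJ)/def2-SVP. Partner B has the HOMO of partner B at -6.7 eV at B3LYP-D3(BJ)/def2-SVP and the LUMO of partner B at 1.3 eV at B3LYP-D3(BJ)/def2-SVP. Crossing between the two molecules, the gap from the HOMO of partner A to the LUMO of partner B at B3LYP-D3(BJ)/def2-SVP, 7.4 eV, is larger than the gap from the HOMO of partner B to the LUMO of partner A at B3LYP-D3(BJ)/def2-SVP, 6.0 eV.

We come to the energies now, and here the level is ωB97M-V/def2-TZVP//B3LYP-D3(BJ)/def2-SVP in the gas phase, energies are told in electronic energy and a barrier is measured from the complex of the two partners, save where something else is named. What does it cost to bring each molecule into shape? The electronic distortion energy of partner A at B3LYP-D3(BJ)/def2-SVP in the gas phase, 12.5 kcal/mol, and that of partner B, 11.6 kcal/mol, are about the same. Against that distortion stands an electronic interaction energy of -13.8 kcal/mol between the two distorted partners at the transition state at B3LYP-D3(BJ)/def2-SVP in the gas phase. The step as a whole comes with a -42.0 kcal/mol reaction energy at ωB97M-V/def2-TZVP//B3LYP-D3(BJ)/def2-SVP in the gas phase, in electronic energy, between the minima at the two ends of the path. One figure for the climb is a barrier of 10.4 kcal/mol at B3LYP-D3(BJ)/def2-SVP in the gas phase, in electronic energy, above the separated molecules. Our main figure for the climb is a barrier of 20.0 kcal/mol at ωB97M-V/def2-TZVP//B3LYP-D3(BJ)/def2-SVP in the gas phase, in electronic energy, above the complex of the two partners. The blind forecast of 18.0 kcal/mol for the barrier in electronic energy above the complex of the two partners at ωB97M-V/def2-TZVP//B3LYP-D3(BJ)/def2-SVP in the gas phase lies 2.0 kcal/mol under the calculated value and counts as a hit.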